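The ring drawn in `O=[C:2]1[CH2:9][CH:4]=[C:6](C(F)(F)F)[CH2:1][O:8]1` carries two features on or beside the atoms that react: a carbonyl oxygen on C2 and a trifluoromethyl group on C6. C6 holds no hydrogen and is joined by a double bond to C4, which bears one hydrogen. On its other side C6 is bonded to the methylene carbon C1, and C1 is bonded to the ring oxygen O8. O8 is bonded to the carbonyl carbon C2, C2 to the other methylene carbon C9, and C9 to C4. The ring has six members, five carbons and one oxygen. Neither methylene carbon bears a substituent. The reaction as drawn is `O=[C:2]1[CH2:9][CH:4]=[C:6](C(F)(F)F)[CH2:1][O:8]1>>O=[C:2]=[O:8].FC(F)(F)[C:6]([CH:4]=[CH2:9])=[CH2:1]`. As drawn, from left to right, this step is a retro-hetero-Diels-Alder loss of carbon dioxide from a 3,6-dihydro-2-pyranone to a diene.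

Two bonds of the ring break in this step, C9-C2 and C1-O8. No bond forms between atoms that were apart in the reactant. The ring atoms thus divide into two sets: C2 and O8, which stay bonded, and the chain of four carbons C9, C4, C6 and C1. O8-C2 rises to a double bond, and C2, with its carbonyl oxygen, becomes the central carbon of `O=C=O`, doubly bonded to both oxygens. Within the chain, C9-C4 rises to a double bond, C6-C1 rises to a double bond, and C4-C6 drops to a single bond. The open chain is `[CH2:9]=[CH:4][C:6](=[CH2:1])C(F)(F)F`, with methylene ends at C9 and C1, one hydrogen on C4 and the trifluoromethyl group on C6. The carbon-fluorine bonds stay as drawn.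

Electronic energies in the gas phase, barriers from the reactant at its lowest located minimum; both levels on geometries from B3LYP-D3(BJ)/def2-SVP. This step's barrier reads 43.0 kcal/mol at B3LYP/def2-SVP and 42.2 kcal/mol at B3LYP-D3(BJ)/def2-SVP, a move by -0.8 kcal/mol. For that change the class's median is -1.0 kcal/mol over 476 steps computed alike; eight of ten lie between -1.7 kcal/mol and -0.1 kcal/mol; this step lies inside that span. A next step of this class computed alike: its barrier at B3LYP/def2-SVP plus the class's median, give or take 0.9 kcal/mol, is what to expect at B3LYP-D3(BJ)/def2-SVP: it held in eight of ten or more of these steps. For this step too the sum came within the allowance: 42.0 kcal/mol, 0.2 kcal/mol from its barrier at B3LYP-D3(BJ)/def2-SVP.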